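The forecaster saw the drawn structures, the list of bonds that change, and the method and medium of the calculation; it saw no energy, no length and no bond order. What the drawings give is this: partner A is `[H]/N=[C:6]1\CN[C:4]1=O`, which bears C4 and C6, and partner B is `[CH2:1]=[CH2:9]`, which bears C1 and C9. Partner A is a four-membered ring in which the carbonyl carbon C4 and the imine carbon C6 are direct neighbours, the other two ring atoms being a nitrogen and a methylene carbon. In the step, C4-C6 breaks, C9-C4 forms and C1-C6 forms, so the two carbons of partner B are set between C4 and C6 and the product `[H]/N=C1/CCC(=O)NC1` is a six-membered ring that keeps the amide and the exocyclic imine.

The forecaster reasoned that one sigma bond and one pi bond are exchanged for two sigma bonds in a four-centre process. Such an exchange was thought to lack a smooth cyclic route, and the barrier was therefore expected to be very large. The forecaster thought that the carbonyl carbon could accept C9 to some degree and that the imine nitrogen could steady whatever character develops on C6 as the ring bond stretches. It reasoned that the small ring should make the breaking bond weaker than an ordinary carbon-carbon bond, but that these aids would not change the overall picture. For the geometry, the forecaster pictured the ring bond stretched past its normal length and a forming bond at C4 that would still be long. The forecaster concluded that the saddle point should be central, because the bonds would have to reorganise before the new ones could take hold.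

The optimised saddle point has the four reacting atoms C1, C9, C4 and C6 in a ring of four, and it carries a single imaginary frequency of 1061i cm-1. At the carbonyl end the geometry shows C9-C4 at 1.79 Å at the transition state, against C9-C4 at 1.52 Å at the product end of the path. On this distance, the blind forecast of 2.20 Å for C9-C4 at the transition state is 0.41 Å longer than the calculated value. The ring bond of partner A starts with C4-C6 at 1.54 Å at the reactant end of the path and is found with C4-C6 at 1.83 Å at the transition state. The forecast of 2.05 Å for C4-C6 is 0.22 Å longer than the calculated value. As for the remaining contact, at the imine end, C1-C6 at the transition state, 2.24 Å, is longer than C4-C6, 1.83 Å.

How far each bond has come is a matter of bond orders; the charges are IAO charges and the bond orders are of Wiberg's kind, in the IAO basis, at B3LYP-D3(BJ)/def2-SVP. In these terms C9-C4 has made 57% of its change in bond order at the transition state, while C4-C6 has made 42% of its change in bond order. At the imine carbon, C1-C6 has made 21% of its change in bond order, and along the path C9-C4 changes before C1-C6. The bond within partner B is found with a C9-C1 bond order of 1.28 at the transition state. Across the set, the three forming and breaking bonds have made 40% of their change in bond order on average, and the calculation assigns a synchronicity of 0.76 at the transition state. As to where the saddle point lies on the path, the blind forecast that the transition state would be central holds: the saddle point is central.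

Electrons move between the fragments as well: partner B has given up 0.25 e of charge at the transition state. Among the frontier orbitals, the gap from the HOMO of partner A to the LUMO of partner B at B3LYP-D3(BJ)/def2-SVP, 7.1 eV, is larger than the gap from the HOMO of partner B to the LUMO of partner A at B3LYP-D3(BJ)/def2-SVP, 6.0 eV.

The energies come next, under one convention: unless something else is named, an energy here is an electronic energy at ωB97M-V/def2-TZVP on geometries from B3LYP-D3(BJ)/def2-SVP in the gas phase, and a barrier is counted from the separated molecules. The cost can be split into the deformation of each fragment and what the deformed fragments do to one another. The 46.8 kcal/mol of electronic energy to distort partner A, the 6.6 kcal/mol of electronic energy to distort partner B and the electronic interaction energy of 15.8 kcal/mol between them add up to the barrier of 69.2 kcal/mol in electronic energy above the separated molecules at B3LYP-D3(BJ)/def2-SVP in the gas phase. At the level used for the energies, the climb from partner A and partner B is a barrier in electronic energy above the separated molecules at ωB97M-V/def2-TZVP//B3LYP-D3(BJ)/def2-SVP in the gas phase that comes to 69.9 kcal/mol. For the height of the step, the blind forecast of 62.0 kcal/mol for the barrier in electronic energy above the separated molecules at ωB97M-V/def2-TZVP//B3LYP-D3(BJ)/def2-SVP in the gas phase lies 7.9 kcal/mol under the calculated value.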